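`CC[C:5]#[N+:2][O-:9].CC(=O)N[C:7](C)=[CH2:6]`

Take the ring of five reacting atoms, C5, N2, O9, C6 and C7, in which the bonds change: `CC[C:5]#[N+:2][O-:9].CC(=O)N[C:7](C)=[CH2:6]>>CC[C:5]1=[N:2][O:9][CH2:6][C@:7]1(C)NC(C)=O`. The step drawn here, read from left to right, is a 1,3-dipolar cycloaddition of a nitrile oxide to an alkene. Read the drawing with me. On the left, C5 carries the ethyl group and a triple bond to N2, and N2 carries O9, with a positive charge on N2 and a negative charge on O9. In the other partner, C7 holds a methyl group and the nitrogen of the amide group, and it is doubly bonded to the methylene end C6. What must happen? C5-C7 forms, O9-C6 forms, and C7-C6 drops to a single bond. On the right you see a five-membered ring, with C5 doubly bonded to N2.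

Now, how high is the climb to the saddle point? And which number do you call the barrier? There is one saddle point, and you can quote it in several kinds of energy. How far apart do those numbers lie?

Let us fix the convention: unless something else is named, an energy here is an electronic energy at ωB97M-V/def2-TZVP on geometries from B3LYP-D3(BJ)/def2-SVP in the gas phase and a barrier is counted from the complex of the two partners. Start from the bare electronic energy, where the calculation gives a barrier of 28.6 kcal/mol at ωB97M-V/def2-TZVP//B3LYP-D3(BJ)/def2-SVP in the gas phase, in electronic energy, above the complex of the two partners. Counting zero-point energy brings you to a barrier of 28.3 kcal/mol at ωB97M-V/def2-TZVP//B3LYP-D3(BJ)/def2-SVP in the gas phase, in electronic energy with zero-point energy, above the complex of the two partners. The next rung of the ladder is a barrier of 27.4 kcal/mol at ωB97M-V/def2-TZVP//B3LYP-D3(BJ)/def2-SVP in the gas phase, in enthalpy, above the complex of the two partners. Now step over to free energy, where the harmonic treatment yields a barrier of 29.3 kcal/mol at ωB97M-V/def2-TZVP//B3LYP-D3(BJ)/def2-SVP in the gas phase, in free energy (harmonic, 1 atm), above the complex of the two partners. What about the treatment of the low modes? Here you arrive at a barrier of 29.2 kcal/mol at ωB97M-V/def2-TZVP//B3LYP-D3(BJ)/def2-SVP in the gas phase, in free energy (low modes after Grimme, 1 atm), above the complex of the two partners.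

One choice remains. The standard state of a free energy says at which pressure or concentration each species is taken: for dissolved species that means a fixed concentration, for gases a fixed pressure. What does the switch do? The harmonic treatment now yields a barrier of 29.3 kcal/mol at ωB97M-V/def2-TZVP//B3LYP-D3(BJ)/def2-SVP in the gas phase, in free energy (harmonic, 1 M), above the complex of the two partners. With the low modes treated as before, you read a barrier of 29.2 kcal/mol at ωB97M-V/def2-TZVP//B3LYP-D3(BJ)/def2-SVP in the gas phase, in free energy (low modes after Grimme, 1 M), above the complex of the two partners.

Where does the step lead? The step has a -33.5 kcal/mol reaction energy at ωB97M-V/def2-TZVP//B3LYP-D3(BJ)/def2-SVP in the gas phase, in electronic energy, between the minima at the two ends of the path. It also has a -23.8 kcal/mol reaction energy at B3LYP-D3(BJ)/def2-SVP in the gas phase, in electronic energy, between the minima at the two ends of the path.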